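Structures first. The step as drawn is `C/[N+:8]([CH2-:5])=[CH:9]/[C:4](C)=O.C/[CH:7]=[CH:3]/CC#N>>C[N:8]1[CH2:5][C@H:3](CC#N)[C@@H:7](C)[C@@H:9]1[C:4](C)=O`. I read the ylide atom by atom. N8 carries a methyl group. C5 is a bare methylene end. C9 carries one hydrogen and an acetyl group, bonded through C4. Now the alkene. C7 carries a methyl group. C3 carries a methylene group that bears the cyano group. The ylide is drawn with a positive charge on N8 and a negative charge on C5. The alkene and the product carry no formal charges.

The step drawn here, read from left to right, is a 1,3-dipolar cycloaddition of an azomethine ylide to an alkene.

I pair the atoms from the drawing. C9 bonds to C7, and C5 bonds to C3. So two bonds form: C9-C7 and C5-C3. C7-C3 and N8-C9 each drop to a single bond. The product as drawn holds a five-membered ring. In that ring, N8 stays bonded to C5 and C9, C3 sits between C5 and C7, and C7 sits between C3 and C9. The acetyl group stays on C9, and the methyl group stays on N8. C3, C7 and C9 are drawn with a defined configuration in the product. That settles the drawing, and I move on to the path.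

I need energies and bond orders now. Unless something else is named, barriers are counted from the complex of the two partners and given in electronic energy, in the gas phase, at B3LYP-D3(BJ)/def2-SVP. Also, bond orders are Wiberg bond orders in the IAO basis.

I look at C9 against C7 and at C5 against C3. Once 3% of the stretch of the path in which the bonds change lies behind, the electronic energy at B3LYP-D3(BJ)/def2-SVP in the gas phase has come to 4.6 kcal/mol above the complex of the two partners; C9-C7 measures 2.83 Å (bond order 0.05), C5-C3 measures 2.70 Å (0.08).

Where does the transition state lie? The transition state comes at 38% of the stretch of the path in which the bonds change.

How high is it? The calculation gives a 9.7 kcal/mol barrier in electronic energy above the complex of the two partners at B3LYP-D3(BJ)/def2-SVP in the gas phase. Beside it stands a 12.3 kcal/mol barrier in electronic energy above the complex of the two partners at ωB97M-V/def2-TZVP//B3LYP-D3(BJ)/def2-SVP in the gas phase.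

How far have the two forming bonds come at that point? At the transition state the two forming bonds stand, on average, at 30% of their change in bond order; under 40% counts as early and over 60% as late, so it is early; the per cent of the stretch measures something else, the place on the way. I note the shape too: the calculated transition state is endo, with the acetyl carbonyl group s-cis to the reacting N8-C9 double bond. Along the path the bonds change in one stage.

Now I return to C9-C7 and C5-C3. Once 75% of the stretch of the path in which the bonds change lies behind, the electronic energy at B3LYP-D3(BJ)/def2-SVP in the gas phase has come to 9.9 kcal/mol below the complex of the two partners; C9-C7 measures 2.08 Å (bond order 0.65), C5-C3 measures 1.70 Å (0.88). At 75% of that stretch the path is not yet at its end: the energy there lies 30.6 kcal/mol above the minimum at the product end of the path. The step comes with a reaction energy that comes to -40.5 kcal/mol in electronic energy between the minima at the two ends of the path at B3LYP-D3(BJ)/def2-SVP in the gas phase. With the geometries unchanged, a better level, ωB97M-V/def2-TZVP, gives this step a reaction energy of -48.5 kcal/mol.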